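We start with what sits on the reacting atoms in `CCC(=O)[N-:3][N+:2](C)=[CH2:7].FC(F)[C:4]#[CH:1]>>CCC(=O)[N:3]1[N:2](C)[CH2:7][C:4](C(F)F)=[CH:1]1`. N3 carries the negative formal charge and a propanoyl group. Its neighbour N2 carries the positive formal charge and a methyl group. C7 is a methylene end, double-bonded to N2. On the partner, C4 bears the difluoromethyl group, and C1 is the terminal alkyne carbon with its hydrogen. Two new bonds are needed: C7-C4 forms and N3-C1 forms. C7-N2 drops to a single bond, and C4-C1 drops to a double bond. The product `CCC(=O)N1C=C(C(F)F)CN1C` is a five-membered ring.

As drawn, from left to right, this step is a 1,3-dipolar cycloaddition of an azomethine imine to an alkyne.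

How high is the climb? The forecaster reasoned that the propanoyl group on N3 delocalizes the charge into the carbonyl and makes that nitrogen less nucleophilic. The forecaster thought that the difluoromethyl group on C4 activates the alkyne by induction alone. The forecaster argued that the alkyne must bend and that the dipole must distort on the way up. For the far end, the forecaster reasoned that two pi bonds are traded for two sigma bonds. The forecaster expected the loss of the weak pi bonding of the triple bond to add to the release of energy.

Now we fix our terms: unless something else is named, barriers are counted from the separated molecules and given in electronic energy, in the gas phase, at ωB97M-V/def2-TZVP//B3LYP-D3(BJ)/def2-SVP. The calculation finds an 8.9 kcal/mol barrier at ωB97M-V/def2-TZVP//B3LYP-D3(BJ)/def2-SVP in the gas phase, in electronic energy, above the separated molecules. The blind forecast of 21.0 kcal/mol for the barrier in electronic energy above the separated molecules at ωB97M-V/def2-TZVP//B3LYP-D3(BJ)/def2-SVP in the gas phase was 12.1 kcal/mol too high.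

What if we start the count at the complex of the two partners? Then we have an 11.0 kcal/mol barrier at ωB97M-V/def2-TZVP//B3LYP-D3(BJ)/def2-SVP in the gas phase, in electronic energy, above the complex of the two partners. Counted from the complex of the two partners the barrier in electronic energy at B3LYP-D3(BJ)/def2-SVP in the gas phase is 4.0 kcal/mol higher than counted from the separated molecules. Keep basis-set superposition in mind: with a double-zeta basis, partners that sit close use each other's basis functions, so the complex and the saddle point both come out a few kcal/mol too low relative to the separated molecules.

Now we keep the structures and change the method. Level after level on the same structures (the saddle point and the minima on both sides, from B3LYP-D3(BJ)/def2-SVP), the barrier in electronic energy above the separated molecules in the gas phase reads 4.2 kcal/mol at B3LYP-D3(BJ)/def2-SVP, 11.3 kcal/mol at B3LYP/6-31G(d), 3.7 kcal/mol at B3LYP-D3(BJ)/6-31G(d), 10.0 kcal/mol at ωB97X-D/def2-TZVP and 8.9 kcal/mol at ωB97M-V/def2-TZVP. Taking the first of these as our reference, from B3LYP-D3(BJ)/def2-SVP to B3LYP/6-31G(d)//B3LYP-D3(BJ)/def2-SVP the barrier, counted from the separated molecules, rises by 7.1 kcal/mol; both barriers are in electronic energy in the gas phase. Next on the board, from B3LYP-D3(BJ)/def2-SVP to B3LYP-D3(BJ)/6-31G(d)//B3LYP-D3(BJ)/def2-SVP the barrier, counted from the separated molecules, moves by 0.5 kcal/mol: the two values count as about the same; both barriers are in electronic energy in the gas phase. For the remaining functional we write, from B3LYP-D3(BJ)/def2-SVP to ωB97X-D/def2-TZVP//B3LYP-D3(BJ)/def2-SVP the barrier, counted from the separated molecules, rises by 5.8 kcal/mol; both barriers are in electronic energy in the gas phase.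

Last, we let a continuum surround the molecules. Going from the gas phase to a conductor-like polarizable continuum model of acetonitrile at B3LYP-D3(BJ)/def2-SVP, in electronic energy, raises the barrier, counted from the separated molecules, by 2.4 kcal/mol. With the second model, going from the gas phase to the SMD (solvation model based on density) continuum model of acetonitrile at B3LYP-D3(BJ)/def2-SVP, in electronic energy, raises the barrier, counted from the separated molecules, by 1.6 kcal/mol. Turning to the other solvent, going from the gas phase to a conductor-like polarizable continuum model of toluene at B3LYP-D3(BJ)/def2-SVP, in electronic energy, raises the barrier, counted from the separated molecules, by 1.3 kcal/mol. And once again with the second model, going from the gas phase to the SMD (solvation model based on density) continuum model of toluene at B3LYP-D3(BJ)/def2-SVP, in electronic energy, moves the barrier, counted from the separated molecules, by 0.7 kcal/mol: the two values count as about the same.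

Where does the step lead? The step has a reaction energy of -70.2 kcal/mol at ωB97M-V/def2-TZVP//B3LYP-D3(BJ)/def2-SVP in the gas phase, in electronic energy, between the separate, relaxed molecules of the two sides. The blind forecast of -52.0 kcal/mol for the reaction energy in electronic energy between the separate, relaxed molecules of the two sides at ωB97M-V/def2-TZVP//B3LYP-D3(BJ)/def2-SVP in the gas phase was 18.2 kcal/mol too high. The path has a reaction energy of -63.8 kcal/mol at ωB97M-V/def2-TZVP//B3LYP-D3(BJ)/def2-SVP in the gas phase, in electronic energy, between the minima at the two ends of the path. The same path has a reaction energy of -63.4 kcal/mol at B3LYP-D3(BJ)/def2-SVP in the gas phase, in electronic energy, between the minima at the two ends of the path.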